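Begin with what the forecaster could see: the structures and the bonds that change. And what could it see of the calculation? Nothing at all, and that is your position now too. Here is the step: `c1cc(COc2nc3c(c(=O)o2)[c:1](ccc3)[Cl:7])ccc1.c1ccc[c:3]([O-:5])c1>>c1c[c:3]([O:5][c:1]2cccc3nc(OCc4ccccc4)oc(=O)c23)ccc1.[Cl-:7]`. The step is an attack by an anionic nucleophile on an aromatic carbon that bears a halogen.

What can you read off the drawing? The substrate is two fused six-membered rings. One of them holds an oxygen, a nitrogen and the carbonyl carbon, and a benzyloxy group sits on the carbon between that oxygen and that nitrogen. C1 carries Cl7, and O5 is the anionic oxygen of the phenoxide, bonded to C3. C1-O5 forms and C1-Cl7 breaks.

So how would you reason from there? The forecaster reasoned that the ring carbonyl should take up negative charge developing in the ring. The forecaster judged that the ring nitrogen could not take up that charge directly, so activation should be moderate. The forecaster expected a single saddle point and no deep intermediate, given one such acceptor and a good leaving group. That saddle point should lie near the addition stage, with C1-O5 substantially formed and C1-Cl7 moderately stretched. And the barrier? The forecaster reasoned that the two partners should be strongly bound to each other in the gas phase, so the barrier counted from that pair should be larger. The forecaster also expected the saddle point to pay for disrupting the aromatic ring, and it reasoned that phenoxide should be a fairly weak nucleophile.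

Now to the calculation. The source of both geometries and energies is OrbMol v2, a neural network potential. Values are gas-phase electronic energy, counted from the complex of both partners.

How much energy does the whole step release? For the step as a whole the calculation arrives at a reaction energy that comes to -22.6 kcal/mol from one end of the path to the other, with the products together as one complex. And how high is the climb? At the saddle point you meet a barrier that comes to 15.9 kcal/mol. The blind forecast of 18.0 kcal/mol for the barrier ended up 2.1 kcal/mol too high. Only one starting conformer and arrangement of the partners was followed.

What does that structure look like? GFN2-xTB yielded charges and Wiberg bond orders. Look at the reacting carbon: the optimised structure has C1-O5 with a bond order of 0.45 in the transition structure and C1-Cl7 with a bond order of 0.94. On the phenoxide side you find C3-O5 with a bond order of 1.20. Where has the charge gone? The phenoxide has given up electron density at the transition state, and the substrate has taken up electron density at the saddle point.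

Now the distances. The computed geometry shows a C1-O5 distance of 1.84 Å in the transition structure. The forecast of 1.85 Å for C1-O5 lay 0.01 Å too long. On the chlorine side the structures show C1-Cl7 measuring 1.74 Å at the reactant end and C1-Cl7 at 1.78 Å at the transition state. The forecast of 2.05 Å for C1-Cl7 was 0.27 Å too long. The potential stands in for ωB97M-V/def2-TZVPD. To match DFT on like steps, the energy of the saddle point was lowered by three tenths of a kcal/mol.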